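In `COC(=O)[C:1](C#N)=[N+:4]=[N-:2].C[C:9]#[CH:6]>>COC(=O)[C@@:1]1(C#N)[N:4]=[N:2][C:9](C)=[CH:6]1`, the groups at the reacting atoms can be read directly from the drawing. C1 bears a methyl ester group and a cyano group, and it is doubly bonded to N4, the central atom of the diazo unit, which carries the formal positive charge. N4 is in turn doubly bonded to N2, which carries the formal negative charge and no further group. In the other molecule, propyne, C9 bears a methyl group and C6 bears one hydrogen, and a triple bond links these two carbons. As drawn, from left to right, this step is a 1,3-dipolar cycloaddition of a diazo compound to an alkyne.

The diazo compound takes part through the two ends of its three-atom chain, C1 and N2, with N4 between them. The alkyne takes part through both of its carbons. Two bonds form. C1-C6 is a new bond between the carbon bearing the ester and cyano groups and the carbon bearing the hydrogen. N2-C9 is a new bond between the end nitrogen and the carbon bearing the methyl group. The orientation as drawn thus places the methyl-bearing alkyne carbon on nitrogen and the hydrogen-bearing alkyne carbon on C1. C1-N4 drops to a single bond. C6-C9, a triple bond in propyne, is drawn as a double bond in the product. N4-N2 is drawn as a double bond on both sides of the arrow.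

The product is an uncharged ring of five atoms: C1, N4, N2, C9 and C6. In it, C1 bears four different groups, namely the ester group, the cyano group, N4 and C6, and the drawing gives it one defined configuration. Gas phase, electronic energies, barriers from the separated molecules; the geometries come from B3LYP-D3(BJ)/def2-SVP. Between B3LYP-D3(BJ)/def2-SVP and ωB97M-V/def2-TZVP this step's barrier moves by +4.7 kcal/mol: from 17.2 kcal/mol to 21.9 kcal/mol. In its class, 226 steps computed alike, the same change comes to +3.7 kcal/mol in the median and to between +2.8 kcal/mol and +6.4 kcal/mol in eight of ten: this step lies inside that span. The barrier at B3LYP-D3(BJ)/def2-SVP with the class's median added came within 2.7 kcal/mol of the barrier at ωB97M-V/def2-TZVP in eight of ten or more of these steps: allow for as much on a next step of the class. Held against this step: the sum, 20.9 kcal/mol, lies 1.0 kcal/mol from the barrier at ωB97M-V/def2-TZVP, 21.9 kcal/mol: inside the allowance.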